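I start with what is drawn. The reactant is `C[CH2:4][O:1][C:8](C)(O)[NH:5]O`. C8 is a saturated carbon with four substituents: a methyl group, a hydroxyl group, the ether oxygen O1 and the nitrogen N5. O1 carries the ethyl group through its methylene carbon C4. N5 carries one hydrogen and a hydroxyl group of its own. The products are `C[C:8](O)=[O:1]` and `C[CH2:4][NH:5]O`.

Now I list the bonds. C4-O1 breaks. C4-N5 forms. N5-C8 breaks. C8-O1 rises to a double bond. The ethyl group moves from oxygen to nitrogen, and the nitrogen leaves C8. The reacting atoms C4, O1, C8 and N5 make a ring of four atoms at the transition state.

What would one expect from this alone? The forecaster reasoned that the nitrogen would have to reach C4 from the side where O1 already sits. It thought that such an angle at a saturated carbon should be costly, and that nothing conjugated would help. The forecaster judged that the energy released overall would do little for so cramped a saddle point, so it expected the barrier to be set by the four-membered geometry. On the sequence, the forecaster pictured the ethyl carbon swinging away from O1 toward N5 as the driving motion. It reasoned that the nitrogen should become a good leaving group only once alkylated, so that N5-C8 would give way after C4-O1. The forecaster concluded that the transition state would be late, with the ethyl group largely transferred. It expected a path in two stages through one saddle: alkyl transfer, then cleavage at C8 with the carbonyl group appearing.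

Now I walk the path. I fix my conventions once: unless something else is named, an energy here is an electronic energy at B3LYP-D3(BJ)/def2-SVP in the gas phase, and a barrier is counted from the minimum at the reactant end of the path. I also need a meaning for my bond measures: the charges are IAO charges and the bond orders are of Wiberg's kind, in the IAO basis.

I look at the start of the stretch and ask where the three bonds stand. 3% into the stretch of the path in which the bonds change, the electronic energy at B3LYP-D3(BJ)/def2-SVP in the gas phase stands at 31.2 kcal/mol above the minimum at the reactant end of the path; C4-N5 is 2.35 Å long (bond order 0.06), C4-O1 is 1.70 Å long (0.81), N5-C8 is 1.47 Å long (0.95).

Next I want the top. Where does it lie? The transition state comes at 27% of the stretch of the path in which the bonds change. I look at the ethyl carbon between its two partners there, and at the bond from nitrogen to C8. 27% into the stretch of the path in which the bonds change, the electronic energy at B3LYP-D3(BJ)/def2-SVP in the gas phase stands at 56.5 kcal/mol above the minimum at the reactant end of the path; C4-N5 is 2.15 Å long (bond order 0.40), C4-O1 is 2.13 Å long (0.37), N5-C8 is 1.52 Å long (0.84). On the location of the saddle: the blind forecast that the transition state would be late does not hold: judged by how far the bond changes have come, the transition state is early.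

How high is it? The path's own top gives a barrier in electronic energy above the minimum at the reactant end of the path at B3LYP-D3(BJ)/def2-SVP in the gas phase that comes to 56.5 kcal/mol. A single point on the same geometry yields a barrier in electronic energy above the minimum at the reactant end of the path at ωB97M-V/def2-TZVP//B3LYP-D3(BJ)/def2-SVP in the gas phase that comes to 61.9 kcal/mol. As for the height, the blind forecast of 50.0 kcal/mol for the barrier in electronic energy above the minimum at the reactant end of the path at B3LYP-D3(BJ)/def2-SVP in the gas phase came out 6.5 kcal/mol too low.

I go on past the top. What is left to happen at C8? I look at the nitrogen once it has its ethyl group. 75% into the stretch of the path in which the bonds change, the electronic energy at B3LYP-D3(BJ)/def2-SVP in the gas phase stands at 1.8 kcal/mol above the minimum at the reactant end of the path; C4-N5 is 1.49 Å long (bond order 0.96), C4-O1 is 2.65 Å long (0.01), N5-C8 is 1.87 Å long (0.41).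

Now the sequence, bond by bond. C4-O1 reaches half of its change at 23% of the stretch of the path in which the bonds change. N5-C8 reaches half of its change at 69% of that stretch. The blind forecast that C4-O1 would change before N5-C8 along the path holds: along the path N5-C8 lags behind C4-O1.

One question remains, the number of stages. The forecast that the path would run in two stages does not hold: the path runs in one stage.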